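Which bonds change in `[H]/[N:6]=[C:1](\C#C)[CH:7](C)[C:4](=O)[NH2:9]>>C#C/[C:1]([NH2:6])=[CH:7]\C.O=[C:4]=[NH:9]`, and how far does the barrier of this step differ between two kinds of calculation?

Sorted by what happens to the bonds, this step stands with steps that start from one molecule, from a public data set, recomputed alike, in which likewise a hydrogen-nitrogen bond forms, a carbon-carbon bond breaks, a hydrogen-nitrogen bond breaks, a carbon-carbon single bond becomes a double bond, a carbon-nitrogen single bond becomes a double bond and a carbon-nitrogen double bond becomes a single bond. The sorting looks at the changing bonds and at which of them share an atom, at nothing beyond in the molecule; the members hold up to 10 non-hydrogen atoms.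

In the starting molecule `[H]/[N:6]=[C:1](\C#C)[CH:7](C)[C:4]([NH2:9])=O`, C1 carries an ethynyl group and is joined by a double bond to N6, an imine nitrogen that bears one hydrogen. C7, the neighbour of C1, carries a methyl group and one hydrogen, and it links C1 to C4. C4 is the carbonyl carbon of a primary amide: it bears the oxygen and N9, and N9 has two hydrogens, one of them H9. H9 moves from N9 to N6: N9-H9 breaks and N6-H9 forms. C7-C4 breaks as well, which detaches the amide group from the carbon chain. C4-N9 rises to a double bond, C7-C1 rises to a double bond, and C1-N6 drops to a single bond. At the saddle point the reacting atoms H9, N6, C1, C7, C4 and N9 form a ring of six atoms. The new molecules are the enamine `C#C/[C:1]([NH2:6])=[CH:7]\C`, with an amino group on C1, and isocyanic acid `[NH:9]=[C:4]=O`, with C4 between the oxygen and N9.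

Electronic energies in the gas phase, barriers from the minimum at the reactant end of the path; both levels on geometries from B3LYP-D3(BJ)/def2-SVP. This step's barrier reads 31.2 kcal/mol at B3LYP-D3(BJ)/def2-SVP and 36.3 kcal/mol at ωB97M-V/def2-TZVP, a move by +5.1 kcal/mol. Over 46 steps of the class, computed alike, that change has a median of +7.7 kcal/mol; its middle eight tenths run from +5.1 kcal/mol to +9.6 kcal/mol: this step lies at the lower edge of that span. Take the barrier at B3LYP-D3(BJ)/def2-SVP of a next step computed alike and add the median of its class; the barrier at ωB97M-V/def2-TZVP should lie within 2.6 kcal/mol of that: the sum lay that near in eight of ten or more of the steps counted. Taken as it is, this step's barrier at B3LYP-D3(BJ)/def2-SVP misses the one at ωB97M-V/def2-TZVP by 5.1 kcal/mol; once the median is added the distance is 2.6 kcal/mol (the sum: 38.9 kcal/mol): within the allowance. The 46 steps counted include this step.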